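How does this molecule close its ring, bond by bond, and how high is the barrier?

Let us take it patiently and begin with the groups that sit on the labelled atoms in `N#Cc1ccc([C:6](/[CH:7]=[CH:2]\[CH:1]=[CH2:9])=[O:3])cc1>>N#Cc1ccc([C:6]2=[CH:7][CH:2]=[CH:1][CH2:9][O:3]2)cc1`.

As drawn, from left to right, this step is a 6 pi electrocyclic ring closure.

The reactant is a ketone. Its carbonyl carbon C6 carries the oxygen O3 by a double bond, and it also carries a benzene ring with a cyano group at the para position. The bonds of that benzene ring and of its cyano group are the same on both sides of the arrow. The other neighbour of C6 is C7, which opens a chain of four carbons: C7, C2, C1 and C9. C7 and C2 share a double bond, drawn cis, with C6 and C1 on the same side of it. C2 is joined to C1 by a single bond, and C1 and C9 share another double bond. C7, C2 and C1 each bear one hydrogen, and C9 is a methylene end with two. O3 bears no hydrogen and no further group. The six atoms O3, C6, C7, C2, C1 and C9 thus make an open string, with O3 at one end and C9 at the other.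

One bond forms in this step: C9-O3, which joins those two ends. The other five bonds of the string change order, and none of them breaks. C6-O3 drops to a single bond and C7-C6 rises to a double bond. C2-C7 drops to a single bond and C1-C2 rises to a double bond. C9-C1 drops to a single bond.

New in the product is a six-membered ring of five carbons and one oxygen. C9 now bears O3 beside its two hydrogens, and C6 carries the benzene ring as a member of the new ring.

Counted from the reactant at its lowest located minimum; in this class one molecule passes through the saddle point; all at B3LYP-D3(BJ)/def2-SVP, geometries and harmonic frequencies too, as an ideal gas at 298.15 K and 1 atm. The Gibbs free energy of activation is the electronic barrier plus the changes in zero-point energy and thermal enthalpy, plus the entropy term, which is minus the temperature times the change in entropy. 20.9 kcal/mol in electronic energy, 22.2 kcal/mol in free energy: a correction of +1.3 kcal/mol. The entropy term alone comes to +2.3 kcal/mol: a single molecule keeps its translation and nearly all its rotation on the way to the saddle point. Four in five of 173 counted reactions of the class show a correction from 0.0 kcal/mol to +1.3 kcal/mol, median +0.8 kcal/mol; here it lies at the upper end of that range. Adding 0.8 kcal/mol to the electronic barrier of each of these reactions gave the one in free energy to within 0.8 kcal/mol in at least four cases in five: the margin to keep. For this reaction the sum is 21.7 kcal/mol, the computed barrier 22.2 kcal/mol: a gap of 0.5 kcal/mol, inside the margin.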